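Look at `O=c1o[cH:9][cH:8][cH:2][cH:5]1.c1cc([CH:6]=[CH2:3])cs1>>O=C1O[C@@H:9]2[CH:8]=[CH:2][C@H:5]1[CH2:3][C@@H:6]2c1ccsc1`: the bonds that have to be made are C5-C3 and C9-C6, and none has to be broken outright. As drawn, from left to right, this step is a Diels-Alder reaction of a 2-pyrone with an alkene.

What do you have on the left? One molecule is the pyrone, a six-membered lactone ring with a carbonyl group and a run of four ring carbons, C5, C2, C8 and C9. The other is a thiophene with a vinyl group attached at a ring carbon once removed from the sulfur; C6 is the vinyl carbon on the ring, and C3 is the methylene end.

And on the right? You have one bridged bicyclic lactone. Three two-atom bridges join C5 to C9: C2-C8, C3-C6, and the carbonyl carbon with the ring oxygen.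

Which double bonds are gone? C5-C2 drops to a single bond, C8-C9 drops to a single bond, and C3-C6 drops to a single bond, while C2-C8 rises to a double bond.

What sits at the ends of the new bonds? C5 carries the carbonyl carbon and one hydrogen, C9 carries the ring oxygen and one hydrogen, C6 carries the thiophene ring and one hydrogen, and C3 carries two hydrogens.

A reaction energy is the difference between the separate, relaxed molecules of the two sides; the geometries come from B3LYP-D3(BJ)/def2-SVP and stay the same at both levels; the comparison is of electronic energies in the gas phase. This step's reaction energy reads -24.9 kcal/mol at M06-2X/def2-TZVP and -28.9 kcal/mol at ωB97M-V/def2-TZVP: the reaction energy shifts by -4.0 kcal/mol. Within the class, over 317 counted steps, the median shift is -4.1 kcal/mol and eight of ten fall between -4.7 kcal/mol and -3.5 kcal/mol; this step is among those counted and lies inside that span. With a further step of this class in hand, the reaction energy at ωB97M-V/def2-TZVP is estimated as the one at M06-2X/def2-TZVP less 4.1 kcal/mol; 0.6 kcal/mol is the margin (how far that span reaches from its median); the margin tells how well the one level can stand in for the other in this class, not how accurate either is. Applied to this step, the rule turns -24.9 kcal/mol into -29.0 kcal/mol (less 4.1 kcal/mol), where ωB97M-V/def2-TZVP gives -28.9 kcal/mol; the difference, 0.1 kcal/mol, is inside the margin.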